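`O=[C:6]=[CH:9]Cl.O=[C:1]=[CH:5]Cl`

Two bonds form in this reaction, C9-C1 and C6-C5, and in the same step C9-C6 drops to a single bond and C5-C1 drops to a single bond; no bond is drawn as broken outright. The whole change is written `O=[C:6]=[CH:9]Cl.O=[C:1]=[CH:5]Cl>>O=[C:6]1[C@H:9](Cl)[C:1](=O)[C@@H:5]1Cl`. As drawn, the two reactants are one and the same molecule, `O=C=CCl`, and the labels alone tell the two copies apart: `O=[C:6]=[CH:9]Cl` and `O=[C:1]=[CH:5]Cl`. Each copy is a row of oxygen, carbon and carbon joined by two adjacent double bonds, with a chlorine atom and a hydrogen atom on the outer carbon. In one copy C6 is the inner carbon, bonded to the oxygen, and C9 is the outer carbon, bearing the chlorine and the hydrogen. In the other copy C1 is the inner carbon and C5 the outer one, with the same groups in the same places. Neither copy contains a ring. Each new bond links the inner carbon of one copy to the chlorine-bearing carbon of the other. The product, `O=C1[C@H](Cl)C(=O)[C@@H]1Cl`, is a four-membered ring of carbon atoms with two ketone groups and two chlorine atoms on it. Its labelled form, `O=[C:6]1[C@H:9](Cl)[C:1](=O)[C@@H:5]1Cl`, runs round the ring through C6, C9, C1 and C5. The carbonyl groups stand on C6 and C1, at opposite corners, each with the oxygen it carried in its reactant. C9 and C5 take the other two corners. Each of them still bears the chlorine and the hydrogen it started with, and each is now drawn as a stereocentre with a specified configuration. The product holds every atom of the two reactants.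

As drawn, this reaction is a [2+2] cycloaddition of two ketenes to a cyclobutane-1,3-dione; a card of that class is counted over 40 such reactions that we have computed ourselves, each with a path that joins its two ends; all of them pair two ketenes with at most one group each. Energies are electronic energies at ωB97M-V/def2-TZVP//B3LYP-D3(BJ)/def2-SVP in the gas phase; a barrier counts from the separated molecules. On the card the middle eight tenths of the barriers run from 8.6 kcal/mol to 20.6 kcal/mol, around a median of 16.1 kcal/mol. Tried on its own members, each left out in turn, the median of the others misses the calculated barrier by 4.3 kcal/mol on the mean; 25% of these estimates lie within two kcal/mol. For this reaction the estimate, the median of the other members, is 16.5 kcal/mol. Computed for this reaction itself, the barrier is 13.0 kcal/mol. This barrier lies inside the span in which eight of ten of the card's barriers lie. The estimate came out 3.5 kcal/mol too high, a miss smaller than the card's mean error of 4.3 kcal/mol. At the saddle point, for C9-C1 the card's middle eight tenths run from 1.70 Å to 1.91 Å, the card's estimate is 1.75 Å, the calculated length 1.91 Å; for C6-C5 the card's middle eight tenths run from 2.57 Å to 2.84 Å, the card's estimate is 2.70 Å, the calculated length 2.73 Å. Judged by how far the bond changes have come, the transition state is early.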